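Question: for the cycloaddition `CS(=O)(=O)[C:8]([CH:3]=[CH2:7])=[CH2:1].O=C[CH:4]=[CH2:2]>>CS(=O)(=O)[C:8]1=[CH:3][CH2:7][CH2:2][C@@H:4](C=O)[CH2:1]1`, what is "the barrier", and how does its value depend on the kind of energy and on the zero of the count?

Answer. Start with the bonds. C7-C2 forms and C1-C4 forms, joining the two methylene ends of `[CH2:7]=[CH:3][C:8](=[CH2:1])S(C)(=O)=O` to the two alkene carbons of `[CH2:2]=[CH:4]C=O`. Within the first molecule, C7-C3 drops to a single bond, C8-C1 drops to a single bond, and C3-C8 rises to a double bond. Within the second molecule, C2-C4 drops to a single bond. The product `CS(=O)(=O)[C:8]1=[CH:3][CH2:7][CH2:2][C@@H:4](C=O)[CH2:1]1` is a six-membered carbocycle that carries the methylsulfonyl group on C8 and the aldehyde group on C4. At the saddle point the reacting atoms form a ring of six atoms, in an endo arrangement with the four-carbon unit s-cis.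

There is one saddle point, yet several numbers can be quoted for it. How high does it lie in bare electronic energy? What does each thermal term do to that value? And from where is the climb counted?

The convention comes before any value: barriers are counted from the separated molecules; unless something else is named they are given in electronic energy, in the gas phase, at ωB97M-V/def2-TZVP//B3LYP-D3(BJ)/def2-SVP. On that footing the calculation finds a 13.8 kcal/mol barrier in electronic energy above the separated molecules at ωB97M-V/def2-TZVP//B3LYP-D3(BJ)/def2-SVP in the gas phase.

Now the kind of energy is varied, one term at a time. With vibrations in their ground state included, the optimised structures give a 15.8 kcal/mol barrier in electronic energy with zero-point energy above the separated molecules at ωB97M-V/def2-TZVP//B3LYP-D3(BJ)/def2-SVP in the gas phase. The thermal terms of the enthalpy lead to a 14.9 kcal/mol barrier in enthalpy above the separated molecules at ωB97M-V/def2-TZVP//B3LYP-D3(BJ)/def2-SVP in the gas phase. The next kind is the free energy, for which the computed value is a 28.7 kcal/mol barrier in free energy (harmonic, 1 atm) above the separated molecules at ωB97M-V/def2-TZVP//B3LYP-D3(BJ)/def2-SVP in the gas phase. How does the treatment of the low modes enter? With that treatment the result is a 29.4 kcal/mol barrier in free energy (low modes after Grimme, 1 atm) above the separated molecules at ωB97M-V/def2-TZVP//B3LYP-D3(BJ)/def2-SVP in the gas phase.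

The standard state of a free energy for dissolved species is the agreed reference concentration of one mole per litre assigned to every species, in place of the reference pressure used for a gas. Converting to it yields a 27.5 kcal/mol barrier in free energy (low modes after Grimme, 1 M) above the separated molecules at ωB97M-V/def2-TZVP//B3LYP-D3(BJ)/def2-SVP in the gas phase.

Finally the zero. The two molecules can meet in a complex ahead of the saddle point, and this complex is a second starting point for the count. Seen from it, the same saddle point stands as a 17.3 kcal/mol barrier in electronic energy above the complex of the two partners at ωB97M-V/def2-TZVP//B3LYP-D3(BJ)/def2-SVP in the gas phase. In free energy the corresponding figure is a 21.0 kcal/mol barrier in free energy (low modes after Grimme, 1 M) above the complex of the two partners at ωB97M-V/def2-TZVP//B3LYP-D3(BJ)/def2-SVP in the gas phase. How far apart do the two zeros lie at the level of the geometries? There, counted from the complex of the two partners the barrier in electronic energy at B3LYP-D3(BJ)/def2-SVP in the gas phase is 6.3 kcal/mol higher than counted from the separated molecules. The depth of the complex is no sharp number here: in a double-zeta basis close partners borrow each other's basis functions, and that lowers both the complex and the transition state by a few kcal/mol against the separated molecules.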